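`C/[C:3]([CH3:7])=[CH:5]/[CH:9]=[N:8]/C1CC1>>C[C:3](=[CH2:7])/[CH:5]=[CH:9]\[NH:8]C1CC1`

`C/[C:3]([CH3:7])=[CH:5]/[CH:9]=[N:8]/c1cccc([N+](=O)[O-])c1>>C[C:3](=[CH2:7])/[CH:5]=[CH:9]\[NH:8]c1cccc([N+](=O)[O-])c1`

Read from left to right, both reactions drawn here are of one class: each is a [1,5] sigmatropic shift of hydrogen from a methyl group, cis to the imine carbon and facing the lone pair of nitrogen, to the nitrogen of a 1-azadiene, giving a dienamine.

The single change between the two structures is the group on N8. In the cyclopropyl member, N8 is bonded to a carbon of a three-membered ring; in the 3-nitrophenyl member, N8 is bonded to a carbon of a benzene ring, and a nitro group stands meta to that carbon. The remaining atoms are the same in both reactants. N8 is double-bonded to C9, C9 is joined by a single bond to C5, and C5 is double-bonded to C3. C3 bears two methyl groups, and the carbon of one of them is C7, which carries H7. In both reactions the H7-N8 bond forms and the H7-C7 bond breaks. C7-C3 rises to a double bond, and C5-C9 rises to a double bond. C3-C5 drops to a single bond, and C9-N8 drops to a single bond. The varied group therefore sits directly on N8, an atom that gains a bond, and the nitro group of the 3-nitrophenyl member lies further off, across the ring. Each product is a dienamine: N8 bears the former H7, C9 and the varied group, C7 is a methylene end on C3, and C3 keeps its other methyl group.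

Both kinds of energy are asked on one set of geometries, optimised at B3LYP-D3(BJ)/def2-SVP, with the harmonic frequencies from there; either member's barrier starts from the reactant at its lowest located minimum; which barrier is the lower is said only for gaps over 1.0 kcal/mol; the level and the medium stay the same throughout: B3LYP-D3(BJ)/def2-SVP, in the gas phase; zero-point-corrected means that the zero-point energy of the harmonic vibrations is added to the electronic energy.

In electronic energy the calculation gives 28.6 kcal/mol for the cyclopropyl member and 25.6 kcal/mol for the 3-nitrophenyl member: the two lie 3.0 kcal/mol apart, and the 3-nitrophenyl member has the lower barrier.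

In the zero-point-corrected energy the barrier is 25.9 kcal/mol for the cyclopropyl member and 22.7 kcal/mol for the 3-nitrophenyl member; the gap is 3.2 kcal/mol, and the lower barrier is the 3-nitrophenyl member's.

The barriers move by -2.7 kcal/mol for the cyclopropyl member and by -2.9 kcal/mol for the 3-nitrophenyl member between electronic energy and the zero-point-corrected energy; the 3-nitrophenyl member's barrier less the cyclopropyl member's makes a gap of -3.0 kcal/mol before the change and of -3.2 kcal/mol after, a move of 0.2 kcal/mol.

Over 59 counted pairs, made of 47 reactions of this class, the same change of the kind of energy moves a barrier by 2.8 kcal/mol in the median and a pair's gap by 0.1 kcal/mol, sizes without sign; eight of ten gaps move by 0.2 kcal/mol or less; counted over the 44 pairs whose gap is called in electronic energy: the same order in the zero-point-corrected energy in 43, the other order in none, too close to call in 1; the count holds this pair too.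

Turning to a further pair of the class, the gap in electronic energy carries over to the zero-point-corrected energy as it is, within 0.2 kcal/mol in eight cases of ten; a single barrier is another matter: its median move, 2.8 kcal/mol, is at least twice the gap's, 0.1 kcal/mol; these numbers are on the change of the kind of energy alone, not on how true the harmonic treatment is.

This pair's gap moves by 0.2 kcal/mol, within the 0.2 kcal/mol that eight of ten keep; the order of the two holds, with the 3-nitrophenyl member the lower in electronic energy as in the zero-point-corrected energy.

How often such an estimate holds was counted on some computed cases of the class; for further cases it may hold less often.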